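How high is the barrier of the step `[CH:9]#[N+:6][CH2-:3].C[C:5](C)=[N:8]C1CC1>>C[C:5]1(C)[CH:9]=[N:6][CH2:3][N:8]1C1CC1`, and how much does that number differ from one level of theory to another?

On the left of the drawing, C9 carries one hydrogen and is triply bonded to the positively charged N6, and N6 is joined to C3, a methylene end with the formal negative charge. In the other molecule, C5 carries two methyl groups and is doubly bonded to N8, and N8 carries the cyclopropyl group. As drawn, from left to right, this step is a 1,3-dipolar cycloaddition of a nitrile ylide to an imine. Two bonds form, C9-C5 and C3-N8, and they close a five-membered ring of C5, C9, N6, C3 and N8. C5-N8 drops to a single bond, and C9-N6 drops to a double bond.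

How much energy does it take to reach the saddle point between these two molecules, and what reaction energy goes with it? The saddle point and the minima on both sides were optimised at B3LYP-D3(BJ)/def2-SVP, and each other level here is a single point on those geometries. Unless something else is named, an energy here is an electronic energy at B3LYP-D3(BJ)/def2-SVP in the gas phase and a barrier is counted from the separated molecules. The calculation gives the step a barrier of 7.3 kcal/mol above the separated molecules, in electronic energy at B3LYP-D3(BJ)/def2-SVP in the gas phase. The ring product comes with a -58.5 kcal/mol reaction energy between the separate, relaxed molecules of the two sides, in electronic energy at B3LYP-D3(BJ)/def2-SVP in the gas phase.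

What do these numbers become when the basis set alone changes? The step then has a barrier of 9.3 kcal/mol above the separated molecules, in electronic energy at B3LYP-D3(BJ)/def2-TZVP//B3LYP-D3(BJ)/def2-SVP in the gas phase. Its energy balance is a -53.0 kcal/mol reaction energy between the separate, relaxed molecules of the two sides, in electronic energy at B3LYP-D3(BJ)/def2-TZVP//B3LYP-D3(BJ)/def2-SVP in the gas phase. With B3LYP-D3(BJ)/def2-SVP as the reference, B3LYP-D3(BJ)/def2-TZVP//B3LYP-D3(BJ)/def2-SVP gives a barrier, counted from the separated molecules, that is 2.0 kcal/mol higher, in electronic energy in the gas phase.

What does B3LYP/6-31G(d) give for the same step? Here the step has a barrier of 14.1 kcal/mol above the separated molecules, in electronic energy at B3LYP/6-31G(d)//B3LYP-D3(BJ)/def2-SVP in the gas phase. The energy balance stands at a -52.1 kcal/mol reaction energy between the separate, relaxed molecules of the two sides, in electronic energy at B3LYP/6-31G(d)//B3LYP-D3(BJ)/def2-SVP in the gas phase. With B3LYP-D3(BJ)/def2-SVP as the reference, B3LYP/6-31G(d)//B3LYP-D3(BJ)/def2-SVP gives a barrier, counted from the separated molecules, that is 6.8 kcal/mol higher, in electronic energy in the gas phase.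

The last question concerns another functional on the basis set of the geometry's own level: what does PBE0-D3(BJ)/def2-SVP give? The step has a barrier of 6.6 kcal/mol above the separated molecules, in electronic energy at PBE0-D3(BJ)/def2-SVP//B3LYP-D3(BJ)/def2-SVP in the gas phase. Its energy balance is a -68.2 kcal/mol reaction energy between the separate, relaxed molecules of the two sides, in electronic energy at PBE0-D3(BJ)/def2-SVP//B3LYP-D3(BJ)/def2-SVP in the gas phase. With B3LYP-D3(BJ)/def2-SVP as the reference, PBE0-D3(BJ)/def2-SVP//B3LYP-D3(BJ)/def2-SVP moves the barrier, counted from the separated molecules, by no more than 0.7 kcal/mol, in electronic energy in the gas phase: the two values count as about the same. Outside that comparison, ωB97M-V/def2-TZVP, which benchmarks usually find more accurate, gives this step a reaction energy of -64.5 kcal/mol on the same geometries. ωB97M-V/def2-TZVP also gives this step a barrier of 9.1 kcal/mol, though there it is not clearly the better level.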